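Which groups sit on or next to the reacting atoms in `C[CH:4]=[N+:8]=[N-:3].COc1cccc(C[C:2]#[CH:7])c1>>COc1cccc(C[C:2]2=[CH:7][C@H:4](C)[N:8]=[N:3]2)c1`? C4 carries one methyl group and one hydrogen, and N8 stands between C4 and the terminal N3. C7 carries a hydrogen. C2 carries a methylene group, and that methylene links it to a benzene ring bearing a methoxy group. On the right, two new bonds appear, C4-C7 and N3-C2, and a ring of five atoms closes. C4 is now a stereocentre. C4-N8 drops to a single bond, and C7-C2 is drawn triple on the left and double on the right.

The step drawn here, read from left to right, is a 1,3-dipolar cycloaddition of a diazo compound to an alkyne.

What can the drawing alone say about the height of the climb, and about where the step ends? A forecaster looking only at these structures would start from the substituents. The forecaster reasoned that the methyl group on C4 should make the diazo compound somewhat more reactive than the parent compound. The forecaster reasoned that the methylene group should insulate the ring from the triple bond, and that the alkyne would stay electronically unactivated. The forecaster reasoned that pi bonds would be traded for new sigma bonds, and that the reaction energy should be strongly negative.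

Before a number can mean anything, one has to know what it counts. The level is ωB97M-V/def2-TZVP//B3LYP-D3(BJ)/def2-SVP in the gas phase, the energies are given in electronic energy and a barrier is counted from the separated molecules, unless something else is named.

How high, then, is the climb? It comes out as a 14.5 kcal/mol barrier at ωB97M-V/def2-TZVP//B3LYP-D3(BJ)/def2-SVP in the gas phase, in electronic energy, above the separated molecules. The blind forecast of 17.0 kcal/mol for the barrier in electronic energy above the separated molecules at ωB97M-V/def2-TZVP//B3LYP-D3(BJ)/def2-SVP in the gas phase turned out 2.5 kcal/mol too high.

Is that value tied to the method behind it? The same question can be put to several methods. The barrier in electronic energy above the separated molecules in the gas phase, always with the saddle point and the minima on both sides as optimised at B3LYP-D3(BJ)/def2-SVP, comes to 11.3 kcal/mol at B3LYP-D3(BJ)/def2-SVP, 13.0 kcal/mol at M06-2X/6-31G(d), 16.0 kcal/mol at M06-2X/def2-TZVP, 16.4 kcal/mol at ωB97X-D/def2-TZVP and 14.5 kcal/mol at ωB97M-V/def2-TZVP.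

Each of these values can also be read as a shift from the method of the geometries. Set against B3LYP-D3(BJ)/def2-SVP, M06-2X/6-31G(d)//B3LYP-D3(BJ)/def2-SVP raises the barrier, counted from the separated molecules, by 1.7 kcal/mol; both barriers are in electronic energy in the gas phase. In the same way, set against B3LYP-D3(BJ)/def2-SVP, M06-2X/def2-TZVP//B3LYP-D3(BJ)/def2-SVP raises the barrier, counted from the separated molecules, by 4.7 kcal/mol; both barriers are in electronic energy in the gas phase. For the third comparison, set against B3LYP-D3(BJ)/def2-SVP, ωB97X-D/def2-TZVP//B3LYP-D3(BJ)/def2-SVP raises the barrier, counted from the separated molecules, by 5.1 kcal/mol; both barriers are in electronic energy in the gas phase.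

One doubt remains: what does a surrounding continuum do to the barrier? Going from the gas phase to a conductor-like polarizable continuum model of acetonitrile at B3LYP-D3(BJ)/def2-SVP, in electronic energy, moves the barrier, counted from the separated molecules, by 0.9 kcal/mol: the two values count as about the same. With the second model of that solvent, going from the gas phase to the SMD (solvation model based on density) continuum model of acetonitrile at B3LYP-D3(BJ)/def2-SVP, in electronic energy, moves the barrier, counted from the separated molecules, by 0.2 kcal/mol: the two values count as about the same. Turning to the other solvent, going from the gas phase to a conductor-like polarizable continuum model of toluene at B3LYP-D3(BJ)/def2-SVP, in electronic energy, moves the barrier, counted from the separated molecules, by 0.6 kcal/mol: the two values count as about the same. With its second model, going from the gas phase to the SMD (solvation model based on density) continuum model of toluene at B3LYP-D3(BJ)/def2-SVP, in electronic energy, moves the barrier, counted from the separated molecules, by 0.1 kcal/mol: the two values count as about the same.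

Where does the step lead? The step has a -53.6 kcal/mol reaction energy at B3LYP-D3(BJ)/def2-SVP in the gas phase, in electronic energy, between the minima at the two ends of the path. The path has a -57.6 kcal/mol reaction energy at ωB97M-V/def2-TZVP//B3LYP-D3(BJ)/def2-SVP in the gas phase, in electronic energy, between the minima at the two ends of the path. The calculation finds a -60.2 kcal/mol reaction energy at ωB97M-V/def2-TZVP//B3LYP-D3(BJ)/def2-SVP in the gas phase, in electronic energy, between the separate, relaxed molecules of the two sides. The blind forecast of -45.0 kcal/mol for the reaction energy in electronic energy between the separate, relaxed molecules of the two sides at ωB97M-V/def2-TZVP//B3LYP-D3(BJ)/def2-SVP in the gas phase turned out 15.2 kcal/mol too high.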